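In `Fc1ccccc1[C:6]#[N+:5][S-:2].C[C:7]#[C:9]Br>>C[c:7]1[s:2][n:5][c:6](-c2ccccc2F)[c:9]1Br`, a benzene ring with a fluorine on the carbon next to its point of attachment sits on C6, a methyl group sits on C7, and a bromine sits on C9. The step drawn here, read from left to right, is a 1,3-dipolar cycloaddition of a nitrile sulfide to an alkyne. Two separate molecules stand on the left. One is the nitrile sulfide `Fc1ccccc1[C:6]#[N+:5][S-:2]`: C6 is triple-bonded to N5, N5 carries a formal positive charge, and its other neighbour, S2, carries a formal negative charge. The other is the alkyne `C[C:7]#[C:9]Br`, with its triple bond between C7 and C9. One molecule stands on the right, `C[c:7]1[s:2][n:5][c:6](-c2ccccc2F)[c:9]1Br`, and it has a five-membered ring of one sulfur, one nitrogen and three carbons, with no formal charges. Two bonds are new there: C6-C9 forms, joining the nitrile carbon to the bromine-bearing alkyne carbon, and S2-C7 forms, joining sulfur to the methyl-bearing alkyne carbon. No atom leaves, and the drawing has no bond gone outright: C6-N5 and C9-C7, each triple on the left, are ring bonds on the right, no longer triple. By reaction energy is meant the difference between the separate, relaxed molecules of the two sides; all energies are electronic energies in the gas phase; both levels are run on one set of geometries, from B3LYP-D3(BJ)/def2-SVP. For this step the calculation gives a reaction energy of -71.0 kcal/mol at B3LYP/def2-SVP and of -81.2 kcal/mol at B3LYP-D3(BJ)/def2-SVP, a shift of -10.2 kcal/mol. In this class, with 396 steps counted, the same change of level shifts the reaction energy by -8.8 kcal/mol in the median, by -10.6 kcal/mol to -7.0 kcal/mol in eight of ten; this step is among those counted and lies inside that span. For a further step of this class, the reaction energy at B3LYP-D3(BJ)/def2-SVP is estimated as the one at B3LYP/def2-SVP less 8.8 kcal/mol, give or take 1.8 kcal/mol, as far as that span reaches from the median; such a margin covers the move from one level to the other and says nothing of the error left at the second. On this step: -71.0 kcal/mol less 8.8 kcal/mol gives -79.8 kcal/mol; at B3LYP-D3(BJ)/def2-SVP the calculation gives -81.2 kcal/mol; the difference, 1.4 kcal/mol, is inside the margin. B3LYP-D3(BJ)/def2-SVP puts this step's reaction energy too high: on the same geometries ωB97M-V/def2-TZVP gives -89.9 kcal/mol.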